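`C[CH:3]=[O:8].N/[CH:6]=[CH:7]/O`

A methyl group sits on the carbonyl carbon C3 of acetaldehyde, an amino group sits on C6 and a hydroxyl group on C7 of the second molecule, and the reaction as drawn is `C[CH:3]=[O:8].N/[CH:6]=[CH:7]/O>>C[C@H:3]1[O:8][C@@H:7](O)[C@@H:6]1N`.

A class here gathers steps in which the same bonds change; in this step a carbon-carbon bond forms, a carbon-oxygen bond forms, a carbon-carbon double bond becomes a single bond and a carbon-oxygen double bond becomes a single bond; its fellow members are steps that start from two molecules, from a public data set, recomputed here. In the steps of one class the same bonds change and the same ones share an atom; the members have at most 10 non-hydrogen atoms.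

Which new bonds does the drawing demand? C3-C6 forms, between the carbonyl carbon and the carbon bearing the amino group. O8-C7 forms, between the carbonyl oxygen and the carbon bearing the hydroxyl group.

What becomes of the two double bonds? C3-O8 drops to a single bond, and C7-C6 drops to a single bond.

How do the reacting atoms stand at the saddle point? C3, C6, C7 and O8 form a ring of four atoms there.

What is new in the product? It holds a four-membered ring of three carbons and one oxygen. O8 now links C3 and C7. C7 bears two oxygens, O8 and the hydroxyl oxygen, and C6 bears the amino group between its two ring neighbours. C3, C6 and C7 are all drawn with a defined configuration.

The two barriers told here count from the separated molecules; in this class two molecules meet at the saddle point; all at B3LYP-D3(BJ)/def2-SVP in the gas phase, the geometries and harmonic frequencies too. At absolute zero the vibrations still hold energy, the zero-point energy; its change up to the saddle point corrects the electronic barrier. The electronic barrier of this step, 43.2 kcal/mol, becomes 44.5 kcal/mol with zero-point energy: the correction amounts to +1.3 kcal/mol. Over 181 counted steps of the class: a median correction of +1.0 kcal/mol, +0.1 kcal/mol to +2.0 kcal/mol for four in five; this step's correction lies inside that range. With 1.0 kcal/mol added, the electronic barrier met the barrier with zero-point energy within 1.0 kcal/mol in at least four of five counted steps; the same serves for a further step of the class. Tried on this step: 43.2 kcal/mol and 1.0 kcal/mol add up to 44.2 kcal/mol; the calculation gives 44.5 kcal/mol: 0.3 kcal/mol off, inside the margin.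

How often such an estimate holds was counted on some computed cases of the class; for further cases it may hold less often.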